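`C[C:9]#[N:8].CN(N)[CH:4](C)[NH2:5]`

Four bonds to hydrogen are at stake. C9-H4 forms and N8-H5 forms on the nitrile, while C4-H4 breaks and N5-H5 breaks on the amine partner. Along the way C4-N5 rises to a double bond and C9-N8 drops to a double bond. The reacting atoms close a ring of six atoms at the saddle point. The whole step for one member is `C[C:9]#[N:8].CN(N)[CH:4](C)[NH2:5]>>C/[CH:9]=[N:8]/[H].[H]/[N:5]=[C:4](\C)N(C)N`.

Only one thing is changed. In `C[CH:4]([NH2:5])N(C)N` the atom C4 carries a 1-methylhydrazinyl group, and in `[H]/N=C(\C)[CH:4](C)[NH2:5]` it carries a 1-iminoethyl group. The varied group sits directly on C4, an atom that gives up H4. The nitrile `CC#N` is the same in both. What does the swap do to the barrier? Which bonds at the saddle point feel it? Where does the step end?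

For the energies, the level is ωB97M-V/def2-TZVP//B3LYP-D3(BJ)/def2-SVP in the gas phase and the energies are given in electronic energy, unless something else is named; a barrier is counted from the complex of the two partners. According to the calculation, from the 1-methylhydrazinyl member to the 1-iminoethyl member the barrier in electronic energy above the complex of the two partners at ωB97M-V/def2-TZVP//B3LYP-D3(BJ)/def2-SVP in the gas phase goes up by 10.1 kcal/mol, from 40.7 kcal/mol to 50.8 kcal/mol.

Now the two saddle points, and a word on conventions: the charges are IAO charges and the bond orders are of Wiberg's kind, in the IAO basis, at B3LYP-D3(BJ)/def2-SVP. The group stands on C4. The bond to ask about at the start is C4-H4. Here C4-H4 at the transition state of the 1-methylhydrazinyl member, 1.53 Å, and that bond at the transition state of the 1-iminoethyl member, 1.55 Å, are about the same. The same hydrogen is on its way to C9, and C9-H4 at the transition state of the 1-methylhydrazinyl member, 1.30 Å, is longer than that bond at the transition state of the 1-iminoethyl member, 1.26 Å. Within each member, C4-H4 and C9-H4 are about equally far along at the transition state of the 1-methylhydrazinyl member, and C4-H4 and C9-H4 are about equally far along at the transition state of the 1-iminoethyl member.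

Next comes the other hydrogen, H5. On the side it leaves, N5-H5 at the transition state of the 1-methylhydrazinyl member, 1.11 Å, and H5-N5 at the transition state of the 1-iminoethyl member, 1.14 Å, are about the same. On the side it goes to, N8-H5 at the transition state of the 1-methylhydrazinyl member, 1.56 Å, is longer than that bond at the transition state of the 1-iminoethyl member, 1.48 Å. How do the two transfers compare inside one member? In the optimised structures, at the transition state of the 1-methylhydrazinyl member, N5-H5 is less advanced than C4-H4, and C4-H4 is further along than H5-N5 at the transition state of the 1-iminoethyl member. As for the place on the path, the transition state is central in both members.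

Then the end of the step: the reaction energy in electronic energy between the minima at the two ends of the path at ωB97M-V/def2-TZVP//B3LYP-D3(BJ)/def2-SVP in the gas phase for the 1-iminoethyl member, 13.9 kcal/mol, is higher than that for the 1-methylhydrazinyl member, -1.5 kcal/mol.

The charges on the reacting atoms remain. At the carbon that bears the varied group, the charge on C4 at the transition state of the 1-methylhydrazinyl member, 0.23 e, is more positive than that at the transition state of the 1-iminoethyl member, 0.12 e. At its nitrogen neighbour, the charge on N5 at the transition state of the 1-methylhydrazinyl member, -0.49 e, is more negative than that at the transition state of the 1-iminoethyl member, -0.46 e. On the nitrile nitrogen, the charge on N8 at the transition state of the 1-methylhydrazinyl member, -0.39 e, is more negative than that at the transition state of the 1-iminoethyl member, -0.35 e. For the hydrogen that travels between the two carbons, the charge on H4 at the transition state of the 1-iminoethyl member, 0.07 e, is more positive than that at the transition state of the 1-methylhydrazinyl member, 0.02 e. Does the charge on H4 go along with the barrier in this pair?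

In this pair the lower barrier in electronic energy above the complex of the two partners at ωB97M-V/def2-TZVP//B3LYP-D3(BJ)/def2-SVP in the gas phase goes with the less positive charge on H4 at the transition state.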